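On seeing `c1cc(ccc1C(=O)Nc1ccc2c(c1)cc(S(O)(=O)=O)[cH:3][c:8]2[O:6][C:9](C)([CH:7]=[CH2:1])C)[N+](=O)[O-]>>N(C(=O)c1ccc(cc1)[N+]([O-])=O)c1ccc2[C:8](=[O:6])[C@H:3](C(=Cc2c1)S(=O)(=O)O)[CH2:1][CH:7]=[C:9](C)C` the forecaster thought that the ring bearing the ether oxygen would pay for this step by losing its benzenoid character.

Read left to right, the step is the Claisen rearrangement of an allyl aryl ether.

Reading the drawing: C8 carries O6, O6 carries C9, and C9 carries two methyl groups and the vinyl group made of C7 and C1. C3 is the ring carbon next to C8, and its other ring neighbour bears the sulfonic acid group. C1-C3 forms and C9-O6 breaks. C1-C7 drops to a single bond, C7-C9 becomes double, C8-C3 becomes a single bond and O6-C8 turns into a double bond. In the product C3 carries the chain through C1, and C8 is a ketone carbon.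

The forecaster reasoned that the fused second ring would remain benzenoid, so that giving up the first ring should cost less than in a simple phenyl ether. Attack at C3 should keep a conjugated alkene in the new ring. The tertiary C9 should have a weak bond to oxygen, and positive charge on this allylic centre should be well stabilised. The forecaster pictured a dissociative transition state, with bond breaking ahead of bond making. The sulfonic acid group next to C3 should hinder C1 only mildly. The far ring with the amide should matter little. From all this the forecaster inferred a figure for the barrier. For the geometry the forecaster reasoned that the tertiary centre should stretch C9-O6. The forecaster expected C1-C3 to stay long, since bond formation should be early and dearomatisation incomplete.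

Now the calculation. Both energies and geometries come from OrbMol v2, a neural network potential. Barriers start from the starting minimum, as gas-phase electronic energy, save where noted.

Across the step the computation gives a -2.1 kcal/mol reaction energy between the two end minima. The climb comes out as a 28.2 kcal/mol barrier. The blind forecast of 29.0 kcal/mol for the barrier came out 0.8 kcal/mol too high. The path was traced from a single initial conformer.

Next, the bonds at the transition state. The Wiberg bond orders stem from GFN2-xTB. Inside the ring the saddle point shows a C8-C3 bond order of 1.24 at the transition state beside an O6-C8 bond order of 1.46. The chain carbons show a C7-C9 bond order of 1.38 and a C1-C7 bond order of 1.52.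

The new bond carries a C1-C3 bond order of 0.30. The distances appear as C1-C3 at 1.56 Å in the path's last minimum and C1-C3 at 2.23 Å at the saddle. The forecast of 2.45 Å for C1-C3 proved 0.22 Å too long.

The bond to oxygen carries a C9-O6 bond order of 0.27. Its lengths are C9-O6 at 1.46 Å at the path's start and C9-O6 at 2.11 Å at the saddle point. The forecast of 2.35 Å for C9-O6 proved 0.24 Å too long. The potential was fitted to ωB97M-V/def2-TZVPD. To match DFT on steps of this kind, the energy of the saddle point was lowered by three tenths of a kcal/mol.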